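What could the forecaster see? The structures, the bonds that change, the level and the medium. What could it not see? Any number of the calculation: no energy, no length, no bond order. I start where it started, with the drawn step: `COC(=O)[c:2]1[cH:6][cH:4]oc(=O)[cH:7]1.C[C:5]#[CH:9]>>COC(=O)[C:2]1=[CH:6][C@@H:4]2OC(=O)[C@H:7]1[C:5](C)=[CH:9]2`.

The step drawn here, read from left to right, is a Diels-Alder reaction of a 2-pyrone with an alkyne. Partner A is `COC(=O)[c:2]1[cH:6][cH:4]oc(=O)[cH:7]1`, which bears C2, C4, C6 and C7, and partner B is `[CH:9]#[C:5]C`, which bears C5 and C9.

Now I read the drawing, one atom at a time. Partner A has a ring of six atoms, and one of them is oxygen. C2 bears the ester group. C4 is bonded to the ring oxygen. C7 is bonded to C2 and to the ring carbonyl carbon. Partner B is a chain of three carbons. C9 is the terminal alkyne carbon with its hydrogen, and C5 bears the methyl group. Two bonds form: C7-C5 and C4-C9. In the product C2-C6 is drawn double, and C5-C9 is drawn double. The ring oxygen and the carbonyl carbon now span C4 and C7 as a bridge. I commit to that reading and move on.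

The forecaster reasoned that the ester group and the ring carbonyl made the diene poor in electrons. It reasoned that partner B brought only a weakly donating methyl group. The forecaster judged that the pyrone ring had to give up some stabilization on the way to the saddle point. The forecaster inferred a figure for the barrier from these points.

Then came the two bonds. The forecaster reasoned that C9 was the more nucleophilic end of partner B. It thought that C4 was an open terminus of the diene. So C4-C9 should be the more advanced bond. The forecaster argued that C7 stood between the ring carbonyl and the ester-bearing C2 and had to bond to the methyl-bearing C5. It expected C7-C5 to stay longer for that reason. With both bonds still long, it expected a central transition state.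

That is the position. Now I turn to the calculation. The level is ωB97M-V/def2-TZVP//B3LYP-D3(BJ)/def2-SVP in the gas phase and the energies are given in enthalpy, unless something else is named; a barrier is counted from the complex of the two partners. I take the height of the climb now. The calculation gives a barrier of 25.9 kcal/mol in enthalpy above the complex of the two partners at ωB97M-V/def2-TZVP//B3LYP-D3(BJ)/def2-SVP in the gas phase. The blind forecast of 27.0 kcal/mol for the barrier in enthalpy above the complex of the two partners at ωB97M-V/def2-TZVP//B3LYP-D3(BJ)/def2-SVP in the gas phase lies 1.1 kcal/mol over the calculated value and counts as a hit. For the whole step I write down a -33.3 kcal/mol reaction energy in enthalpy between the minima at the two ends of the path at ωB97M-V/def2-TZVP//B3LYP-D3(BJ)/def2-SVP in the gas phase.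

Next I line up the frontier orbitals. Partner A has the HOMO of partner A at -6.9 eV at B3LYP-D3(BJ)/def2-SVP and the LUMO of partner A at -2.6 eV at B3LYP-D3(BJ)/def2-SVP. Partner B has the HOMO of partner B at -7.3 eV at B3LYP-D3(BJ)/def2-SVP and the LUMO of partner B at 1.3 eV at B3LYP-D3(BJ)/def2-SVP. The gap from the HOMO of partner B to the LUMO of partner A at B3LYP-D3(BJ)/def2-SVP, 4.7 eV, is smaller than the gap from the HOMO of partner A to the LUMO of partner B at B3LYP-D3(BJ)/def2-SVP, 8.2 eV.

What kind of path is this? The path has a single stage. I go to the saddle point and take the forming bonds one at a time. The optimised structure has C7-C5 measuring 2.30 Å at the transition state. The forecast of 2.40 Å for C7-C5 is 0.10 Å longer than the calculated value and counts as a hit. Now the other bond. The same structure holds C4-C9 measuring 2.16 Å. The forecast of 2.20 Å for C4-C9 is 0.04 Å longer than the calculated value and counts as a hit. C4-C9 at the transition state, 2.16 Å, is shorter than C7-C5, 2.30 Å. My yardstick sits in the product, where I find C7-C5 measuring 1.53 Å at the product end of the path and C4-C9 measuring 1.52 Å.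

Distances leave the electrons out, and I want those too. Charges are IAO charges and bond orders are Wiberg bond orders in the IAO basis, at B3LYP-D3(BJ)/def2-SVP. For the forming bonds I read C7-C5 with a bond order of 0.29 at the transition state and C4-C9 with a bond order of 0.37. Inside partner A I read C2-C6 with a bond order of 1.39, C7-C2 with a bond order of 1.37 and C6-C4 with a bond order of 1.37. In partner B I have C5-C9 with a bond order of 2.44. Charge passes between the two molecules as well: partner B has given up 0.04 e of charge at the transition state, and partner A has taken up 0.04 e of charge at the transition state.

One question remains: how far have the forming bonds come? C7-C5 has covered 30% of the way to its product bond order at the transition state. C4-C9 has covered 37% of the way to its product bond order. On average the two forming bonds stand at 34% of their change in bond order, and the step has a synchronicity of 0.90 at the transition state. On the look of the transition state, the blind forecast that the transition state would be central does not hold: the saddle point is early.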